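I start with the drawing, and here is the step: `C[C@@:3]1([C:2](=O)c2ccco2)[CH:6]=[CH:4][CH:1]=[CH:5]1>>C[C:3]1=[CH:5][CH:1]=[CH:4][C@H:6]1[C:2](=O)c1ccco1`

C3 is a ring carbon with four carbon neighbours: the methyl group, the carbonyl carbon C2, and the ring atoms C5 and C6. C2 carries the oxygen and a furan ring. C6 sits next to C3 and holds one hydrogen. The ring has five carbon atoms. On the right, C6 holds that hydrogen and the acyl group, and C3 keeps the methyl group. So C2-C3 breaks and C2-C6 forms. The ring bonds change as well: C3-C5 rises to a double bond, C4-C1 rises to a double bond, C6-C4 drops to a single bond, and C1-C5 drops to a single bond.

The step drawn here, read from left to right, is a [1,5]-sigmatropic shift of an acyl group around a cyclopentadiene ring.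

Now I set down what is open. How high is the saddle point between these two structures? When I say "the barrier", which number do I mean? What happens to that number when I change the kind of energy, and what happens when I change the zero? Where does the step end?

I need a convention before I go on. What follows is electronic energy at ωB97M-V/def2-TZVP on geometries from B3LYP-D3(BJ)/def2-SVP in the gas phase wherever nothing else is named, with each barrier counted from the reactant at its lowest located minimum.

I begin with the bare electronic energy, and the calculation finds a barrier of 26.7 kcal/mol in electronic energy above the reactant at its lowest located minimum at ωB97M-V/def2-TZVP//B3LYP-D3(BJ)/def2-SVP in the gas phase. Next I bring in the zero-point energy. The step then has a barrier of 25.4 kcal/mol in electronic energy with zero-point energy above the reactant at its lowest located minimum at ωB97M-V/def2-TZVP//B3LYP-D3(BJ)/def2-SVP in the gas phase.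

Enthalpy is the next kind. The enthalpy of activation is the enthalpy of the transition state minus the enthalpy of the reactant. For this step I write down a barrier of 25.3 kcal/mol in enthalpy above the reactant at its lowest located minimum at ωB97M-V/def2-TZVP//B3LYP-D3(BJ)/def2-SVP in the gas phase.

I move on to free energy. The harmonic treatment brings a barrier of 25.6 kcal/mol in free energy (harmonic, 1 atm) above the reactant at its lowest located minimum at ωB97M-V/def2-TZVP//B3LYP-D3(BJ)/def2-SVP in the gas phase. I check the correction itself: going from electronic energy to free energy (harmonic, 1 atm) at B3LYP-D3(BJ)/def2-SVP in the gas phase lowers the barrier, counted from the reactant at its lowest located minimum, by 1.1 kcal/mol.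

Now I switch the treatment of the low modes. That gives a barrier of 25.6 kcal/mol in free energy (low modes after Grimme, 1 atm) above the reactant at its lowest located minimum at ωB97M-V/def2-TZVP//B3LYP-D3(BJ)/def2-SVP in the gas phase.

The standard state is my last switch. With harmonic modes I get a barrier of 25.6 kcal/mol in free energy (harmonic, 1 M) above the reactant at its lowest located minimum at ωB97M-V/def2-TZVP//B3LYP-D3(BJ)/def2-SVP in the gas phase. With the low modes after Grimme I get a barrier of 25.6 kcal/mol in free energy (low modes after Grimme, 1 M) above the reactant at its lowest located minimum at ωB97M-V/def2-TZVP//B3LYP-D3(BJ)/def2-SVP in the gas phase.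

Next I ask where the count starts. This is a single molecule, so the count has no separated partners. The path itself starts from a minimum at its reactant end, and that is a starting point of its own. Counted from there, the step has a barrier of 26.7 kcal/mol in electronic energy above the minimum at the reactant end of the path at ωB97M-V/def2-TZVP//B3LYP-D3(BJ)/def2-SVP in the gas phase.

Where does the step lead?

The geometry level gives a reaction energy of -3.7 kcal/mol in electronic energy between the minima at the two ends of the path at B3LYP-D3(BJ)/def2-SVP in the gas phase.

The step has a reaction energy of -3.1 kcal/mol in electronic energy between the minima at the two ends of the path at ωB97M-V/def2-TZVP//B3LYP-D3(BJ)/def2-SVP in the gas phase.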